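`Br/[CH:8]=[CH:5]/[CH:2]=[CH2:1].O=C[CH:4]=[CH2:9]`

Two bonds have to be made here and none has to be broken outright. C1-C9 forms and C8-C4 forms. C1-C2, C5-C8 and C9-C4 each drop to a single bond, and C2-C5 rises to a double bond. The whole change, with the labels on the reacting atoms, is `Br/[CH:8]=[CH:5]/[CH:2]=[CH2:1].O=C[CH:4]=[CH2:9]>>O=C[C@@H:4]1[C@H:8](Br)[CH:5]=[CH:2][CH2:1][CH2:9]1`.

What do the drawn structures tell before any energy is asked for? The diene `[CH2:1]=[CH:2]/[CH:5]=[CH:8]/Br` carries bromine on C8, one of its two ends, while the other end, C1, is a plain methylene. In `[CH2:9]=[CH:4]C=O` the aldehyde group stands on C4 and C9 is the methylene end. The product `O=C[C@H]1CCC=C[C@H]1Br` is a cyclohexene in which the carbon with bromine and the carbon with the aldehyde group are neighbours. At the saddle point the reacting atoms form a ring of six atoms; the approach is endo and the diene is s-cis.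

How high does this saddle point lie, and counted from where? That question has no meaning until the convention is fixed: the level is B3LYP-D3(BJ)/def2-SVP in the gas phase and the energies are given in electronic energy, unless something else is named; a barrier is counted from the separated molecules. The saddle point and the minima on both sides were optimised at that level, and every other level named below is a single point on those geometries.

For the climb the optimisation yields a barrier of 8.8 kcal/mol in electronic energy above the separated molecules at B3LYP-D3(BJ)/def2-SVP in the gas phase. What is released on the far side? The calculation finds a -47.0 kcal/mol reaction energy in electronic energy between the separate, relaxed molecules of the two sides at B3LYP-D3(BJ)/def2-SVP in the gas phase.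

How far does either number depend on the level that happens to be named beside it? Take the basis set alone as the opening test, keeping the name of the functional. Set against B3LYP-D3(BJ)/def2-SVP, B3LYP-D3(BJ)/6-31G(d)//B3LYP-D3(BJ)/def2-SVP moves the barrier, counted from the separated molecules, by 0.0 kcal/mol, which counts as about the same, both in electronic energy in the gas phase. The product side comes out there as a -46.7 kcal/mol reaction energy in electronic energy between the separate, relaxed molecules of the two sides at B3LYP-D3(BJ)/6-31G(d)//B3LYP-D3(BJ)/def2-SVP in the gas phase.

What does another functional with that second basis set say? Set against B3LYP-D3(BJ)/def2-SVP, M06-2X/6-31G(d)//B3LYP-D3(BJ)/def2-SVP raises the barrier, counted from the separated molecules, by 2.8 kcal/mol, both in electronic energy in the gas phase. Its answer for the product side is a -51.9 kcal/mol reaction energy in electronic energy between the separate, relaxed molecules of the two sides at M06-2X/6-31G(d)//B3LYP-D3(BJ)/def2-SVP in the gas phase.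

Back on the basis set of the geometry, with a third functional: Set against B3LYP-D3(BJ)/def2-SVP, PBE0-D3(BJ)/def2-SVP//B3LYP-D3(BJ)/def2-SVP lowers the barrier, counted from the separated molecules, by 1.9 kcal/mol, both in electronic energy in the gas phase. This level assigns the step a -56.6 kcal/mol reaction energy in electronic energy between the separate, relaxed molecules of the two sides at PBE0-D3(BJ)/def2-SVP//B3LYP-D3(BJ)/def2-SVP in the gas phase.

One level remains, differing in both functional and basis set. Set against B3LYP-D3(BJ)/def2-SVP, ωB97X-D/def2-TZVP//B3LYP-D3(BJ)/def2-SVP raises the barrier, counted from the separated molecules, by 8.1 kcal/mol, both in electronic energy in the gas phase. For the product side it has a -45.6 kcal/mol reaction energy in electronic energy between the separate, relaxed molecules of the two sides at ωB97X-D/def2-TZVP//B3LYP-D3(BJ)/def2-SVP in the gas phase.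

Which barrier, then, is the barrier of this step? With the saddle point and the minima on both sides kept as optimised at B3LYP-D3(BJ)/def2-SVP, the barrier in electronic energy above the separated molecules in the gas phase comes to 8.8 kcal/mol at B3LYP-D3(BJ)/def2-SVP, 8.8 kcal/mol at B3LYP-D3(BJ)/6-31G(d), 11.6 kcal/mol at M06-2X/6-31G(d), 6.9 kcal/mol at PBE0-D3(BJ)/def2-SVP and 16.9 kcal/mol at ωB97X-D/def2-TZVP.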